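`C=[C:4](N[C:3](N)=[O:8])[CH:2]=O`

C3-C4 and C2-O8 have to form and C4-C2 has to break in the step `C=[C:4](N[C:3](N)=[O:8])[CH:2]=O>>C=[C:4]1N[C:3]1(N)[O:8][CH:2]=O`. A class here gathers steps in which the same bonds change; in this step a carbon-carbon bond forms, a carbon-oxygen bond forms, a carbon-carbon bond breaks and a carbon-oxygen double bond becomes a single bond; its fellow members are steps that start from one molecule, from two public data sets, recomputed here. In the steps of one class the same bonds change and the same ones share an atom; the members have at most 10 non-hydrogen atoms.

The reactant, `C=[C:4]([CH:2]=O)N[C:3](N)=[O:8]`, is a urea. Its carbonyl carbon, C3, is double-bonded to O8 and carries an amino group and a second nitrogen. That second nitrogen bears one hydrogen and links C3 to C4. C4 is a vinylic carbon, double-bonded to a methylene end and single-bonded to C2, the carbon of a formyl group, which bears one hydrogen and a doubly bonded oxygen. O8 and C2 stand at the two ends of a chain of five atoms: O8, C3, the linking nitrogen, C4 and C2. C3 and C4 are both bonded to that nitrogen. C3-O8 drops to a single bond. At the transition state the reacting atoms form a ring of four atoms. The product, `C=[C:4]1N[C:3]1(N)[O:8][CH:2]=O`, holds a new three-membered ring of C3, C4 and the nitrogen. In it C3 bears the amino group and O8, C4 bears the exocyclic methylene, and O8 carries C2 as a formate ester.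

Barriers from the minimum at the reactant end of the path, in electronic energy, in the gas phase, on geometries optimised at B3LYP-D3(BJ)/def2-SVP. Between B3LYP/def2-SVP and B3LYP-D3(BJ)/def2-SVP this step's barrier moves by +0.1 kcal/mol: from 89.2 kcal/mol to 89.3 kcal/mol. The class's own record, 119 steps computed alike: a median move of -0.1 kcal/mol, eight of ten from -1.0 kcal/mol to +0.4 kcal/mol: this step lies inside that span. A small median move, -0.1 kcal/mol: the allowance is what to mind; take the barrier at B3LYP/def2-SVP of a next step computed alike and add the median of its class; the barrier at B3LYP-D3(BJ)/def2-SVP should lie within 0.9 kcal/mol of that: eight of ten or more of the counted steps lay inside. This step's own barriers, 89.2 kcal/mol at B3LYP/def2-SVP and 89.3 kcal/mol at B3LYP-D3(BJ)/def2-SVP, differ by 0.1 kcal/mol; with the median added the sum reads 89.1 kcal/mol and misses by 0.2 kcal/mol: within the allowance; here the barrier at B3LYP/def2-SVP taken as it is lies nearer than the sum. This step belongs to the 119 steps counted.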